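Two bonds have to be made in `CCC(=O)[N-:8][N+:6](C)=[CH2:9].CC(=O)O[CH:7]=[CH2:2]>>CCC(=O)[N:8]1[N:6](C)[CH2:9][CH2:2][C@H:7]1OC(C)=O`: C9-C2 and N8-C7. Nothing is drawn as breaking outright, but C9-N6 drops to a single bond, and C2-C7 drops to a single bond. As drawn, from left to right, this step is a 1,3-dipolar cycloaddition of an azomethine imine to an alkene. In the dipole, N8 carries the negative formal charge and the acyl group, N6 carries the positive formal charge and the methyl group, and C9 is the methylene end. In the alkene, C7 bears the acetoxy group and C2 is the methylene end. The drawn product has a five-membered ring of N8, N6, C9, C2 and C7.

The saddle point, which has the exo shape, and the minima on both sides were optimised at B3LYP-D3(BJ)/def2-SVP. Unless the sentence names something else, read every energy as electronic energy at B3LYP-D3(BJ)/def2-SVP in the gas phase and every barrier as measured from the separated molecules. Three other levels were then applied to those geometries as single points. They are taken here in the order their names suggest: the same functional name with the other basis set, then two other functionals on that basis set. How high is the barrier to this saddle point, and how far does that number differ from level to level?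

The shifts come before the barriers themselves. On the basis-set side, set against B3LYP-D3(BJ)/def2-SVP, B3LYP-D3(BJ)/def2-TZVP//B3LYP-D3(BJ)/def2-SVP raises the barrier, counted from the separated molecules, by 5.2 kcal/mol; both barriers are in electronic energy in the gas phase. Among the other functionals, set against B3LYP-D3(BJ)/def2-SVP, M06-2X/def2-TZVP//B3LYP-D3(BJ)/def2-SVP raises the barrier, counted from the separated molecules, by 7.0 kcal/mol; both barriers are in electronic energy in the gas phase. For the remaining level of the three, set against B3LYP-D3(BJ)/def2-SVP, ωB97M-V/def2-TZVP//B3LYP-D3(BJ)/def2-SVP raises the barrier, counted from the separated molecules, by 6.6 kcal/mol; both barriers are in electronic energy in the gas phase.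

What, then, are the barriers themselves? The baseline for those shifts is a barrier of 4.2 kcal/mol at B3LYP-D3(BJ)/def2-SVP in the gas phase, in electronic energy, above the separated molecules. The single point with the other basis set returns a barrier of 9.4 kcal/mol at B3LYP-D3(BJ)/def2-TZVP//B3LYP-D3(BJ)/def2-SVP in the gas phase, in electronic energy, above the separated molecules. Next comes a barrier of 11.2 kcal/mol at M06-2X/def2-TZVP//B3LYP-D3(BJ)/def2-SVP in the gas phase, in electronic energy, above the separated molecules. The row closes with a barrier of 10.8 kcal/mol at ωB97M-V/def2-TZVP//B3LYP-D3(BJ)/def2-SVP in the gas phase, in electronic energy, above the separated molecules.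

What energy separates the two sides of the step? From the separated reactants to `CCC(=O)N1[C@H](OC(C)=O)CCN1C`, the optimisation level assigns a -50.6 kcal/mol reaction energy at B3LYP-D3(BJ)/def2-SVP in the gas phase, in electronic energy, between the separate, relaxed molecules of the two sides. The single point with the other basis set carries a -42.7 kcal/mol reaction energy at B3LYP-D3(BJ)/def2-TZVP//B3LYP-D3(BJ)/def2-SVP in the gas phase, in electronic energy, between the separate, relaxed molecules of the two sides. Next comes a -50.3 kcal/mol reaction energy at M06-2X/def2-TZVP//B3LYP-D3(BJ)/def2-SVP in the gas phase, in electronic energy, between the separate, relaxed molecules of the two sides. The row closes with a -53.4 kcal/mol reaction energy at ωB97M-V/def2-TZVP//B3LYP-D3(BJ)/def2-SVP in the gas phase, in electronic energy, between the separate, relaxed molecules of the two sides.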